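Which bonds have to be made and broken in `C[Si-:3](C)[S@@H+:7]CCc1ccccc1F>>C[SiH:3](C)[S:7]CCc1ccccc1F`?

Si3-H7 has to form and S7-H7 has to break. As drawn, from left to right, this step is a shift of a hydrogen from sulfur to silicon in the Lewis adduct of a silylene with a single thiol molecule, the second half of the insertion into the S-H bond, computed in the gas phase.

In the reactant, Si3 carries a formal negative charge and three bonds: two to methyl groups and one to S7. S7 carries a formal positive charge and three bonds: to Si3, to H7 and to a methylene carbon of the side chain. That chain is two methylene groups long and ends on a benzene ring, and a fluorine stands on the ring carbon next to the one that bears the chain. In the product neither Si3 nor S7 bears a formal charge. Si3 has four bonds, to the two methyl carbons, S7 and the former H7, and S7 has two, to Si3 and the methylene carbon.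

The structures are the gas-phase ones throughout, and a solvent model is laid on them in single-point calculations; barriers are heights above the reactant at its lowest located minimum; barriers are told in electronic energy, at B3LYP-D3(BJ)/def2-SVP. In the gas phase this step's barrier is 11.0 kcal/mol; in a conductor-like polarizable continuum model of acetonitrile it is 12.5 kcal/mol, a shift of +1.5 kcal/mol with the change of medium. Looking at all 141 counted steps of this class, the median of the shifts is +3.7 kcal/mol, and +2.8 kcal/mol to +4.6 kcal/mol is the span of eight in ten; this step belongs to those counted and lies below that span. Where a further step of this class comes in, its barrier in the gas phase plus 3.7 kcal/mol stands for the one in the conductor-like model of acetonitrile; the margin on that is 0.9 kcal/mol, the span's greatest distance from the median; the margin is as wide as the shift scatters in the class and says nothing of a model's accuracy. Carried out on this step, the rule gives 11.0 kcal/mol plus 3.7 kcal/mol, that is 14.7 kcal/mol, beside 12.5 kcal/mol computed in the conductor-like model of acetonitrile, and that leaves 2.2 kcal/mol, outside the margin; had nothing been added, only 1.5 kcal/mol would lie between the two: this step is served better without the rule.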